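Let us start with what is drawn. The donor `[BH3-:7][NH3+:1]` carries nothing but hydrogens on B7 and N1. In the imine `C/[CH:4]=[N:3]/C` a methyl group sits on C4 and another on N3. H7 leaves boron and H1 leaves nitrogen: B7-H7 breaks, H1-N1 breaks, H7-C4 forms and H1-N3 forms. The products are `BN` and `CCNC`.

What would one expect from that alone? The forecaster pictured both hydrogens moving in one cyclic event, with no ionic intermediate. The forecaster reasoned that a hydride going to carbon and a proton going to nitrogen are a matched pair. It thought the two methyl groups would shift things slightly in opposite senses, and that the unsubstituted donor should offer its hydride as freely as this family allows. For the reaction energy the forecaster argued that hydrogenating the imine should release a good deal of energy, while it thought the donor side would cost close to nothing.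

Now we need a convention: the level is ωB97M-V/def2-TZVP//B3LYP-D3(BJ)/def2-SVP in the gas phase and the energies are given in electronic energy, unless something else is named; a barrier is counted from the separated molecules. For the climb to the saddle point we get a 12.7 kcal/mol barrier in electronic energy above the separated molecules at ωB97M-V/def2-TZVP//B3LYP-D3(BJ)/def2-SVP in the gas phase. On that height, the blind forecast of 22.0 kcal/mol for the barrier in electronic energy above the separated molecules at ωB97M-V/def2-TZVP//B3LYP-D3(BJ)/def2-SVP in the gas phase was 9.3 kcal/mol too high. Across the whole step, the blind forecast of -26.0 kcal/mol for the reaction energy in electronic energy between the separate, relaxed molecules of the two sides at ωB97M-V/def2-TZVP//B3LYP-D3(BJ)/def2-SVP in the gas phase was 0.8 kcal/mol too high, which counts as a hit.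

Next we walk through the kinds of energy. With vibrations included, going from electronic energy to electronic energy with zero-point energy at B3LYP-D3(BJ)/def2-SVP in the gas phase lowers the barrier, counted from the separated molecules, by 1.3 kcal/mol. One rung further, going from electronic energy to enthalpy at B3LYP-D3(BJ)/def2-SVP in the gas phase lowers the barrier, counted from the separated molecules, by 2.3 kcal/mol. Then comes the free energy: going from electronic energy to free energy (harmonic, 1 atm) at B3LYP-D3(BJ)/def2-SVP in the gas phase raises the barrier, counted from the separated molecules, by 9.7 kcal/mol. A word on the standard state before we go on. For dissolved species it is the fixed concentration at which every species is taken to be present, where a gas has a fixed pressure. With the low modes treated and that state chosen, we write a 20.6 kcal/mol barrier in free energy (low modes after Grimme, 1 M) above the separated molecules at ωB97M-V/def2-TZVP//B3LYP-D3(BJ)/def2-SVP in the gas phase.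

Finally, where do we start counting? The two partners can first form a complex, and from there the same saddle point stands as a 22.2 kcal/mol barrier in electronic energy above the complex of the two partners at ωB97M-V/def2-TZVP//B3LYP-D3(BJ)/def2-SVP in the gas phase.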